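`C[C:1]1=[C:9](c2ccoc2)[O:7][C:6](=[O:4])[C:3]1=[O:8]`

A: A methyl group sits on C1 and a furan ring sits on C9, and those two carbons share the double bond of the reactant ring; the whole step is `C[C:1]1=[C:9](c2ccoc2)[O:7][C:6](=[O:4])[C:3]1=[O:8]>>C[C:1]([C:9](c1ccoc1)=[O:7])=[C:3]=[O:8].[C-:6]#[O+:4]`.

B: What stands around them in that ring?

A: Five atoms make up the ring: C1, C9, O7, C6 and C3. C6 carries O4 and is bonded to O7, so that part is a cyclic ester group. C3 carries O8 as a ketone carbonyl and stands between C6 and C1.

B: So two carbonyl carbons are neighbours in the ring, and O7 links C6 to C9. What is on the other side of the arrow?

A: Two molecules. One is carbon monoxide, made of C6 and O4 and drawn with a minus on C6 and a plus on O4. The other is an open chain with a ketone at C9 and a ketene unit at C1, C3 and O8.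

B: Which bonds have to go?

A: O7-C6 breaks and C6-C3 breaks. Those are the two ring bonds at C6, and the ring is open once both are lost.

B: And what becomes of the remaining atoms?

A: O7 stays on C9, and O7-C9 rises to a double bond. That is the ketone beside the furan ring. C1-C9 drops to a single bond. C3-C1 rises to a double bond, and C3 keeps O8. The methyl group stays on C1, and the furan ring stays on C9.

B: How high is the saddle point for this loss of carbon monoxide?

A: No structure was relaxed in a solvent: each number there rests on single points at the gas-phase geometries and is set against the gas phase; energies are electronic, at B3LYP-D3(BJ)/def2-SVP, the barrier counted from the minimum at the reactant end of the path; 0.5 kcal/mol or less counts as about the same. The calculation finds a barrier of 35.9 kcal/mol in the gas phase for this step.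

B: For acetonitrile, the conductor-like model raises the barrier by 3.5 kcal/mol; SMD raises it by 4.8 kcal/mol.

A: For toluene, the conductor-like model raises the barrier by 1.9 kcal/mol; SMD raises it by 3.0 kcal/mol.

B: In the conductor-like model the barrier comes out 1.6 kcal/mol higher in acetonitrile than in toluene.

A: Charges are IAO charges. The labelled atoms are the ring atoms C1, C9, O7, C6 and C3 as drawn, along with O4 on C6 and O8 on C3; at them O7-C6 and C6-C3 break, O7-C9 and C3-C1 rise to double bonds, C1-C9 drops to a single bond, C6-O4 becomes the triple bond of carbon monoxide, and C3-O8 stays drawn as a double bond.

B: Signs aside, the labelled atoms bear about as much charge at the transition state as at the reactant end of the path. In every 100 steps computed alike whose labelled atoms bear about as much charge, signs aside, at the transition state, acetonitrile in the conductor-like model lowers the barrier in 51, raises it in 16 and leaves it about the same in 33: this step belongs to the 16 with the higher barrier; in SMD acetonitrile raises this step's barrier.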